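In the step `[N-:4]=[N+:2]=[O:9].COC(=O)[C:8](OC(C)=O)=[CH2:5]>>COC(=O)[C@:8]1(OC(C)=O)[O:9][N:2]=[N:4][CH2:5]1`, which bonds change between which atoms, and how far is the barrier corrected?

The bonds change in a ring of five reacting atoms at the saddle point: O9, N2, N4, C5 and C8. As drawn, from left to right, this step is a 1,3-dipolar cycloaddition of nitrous oxide to an alkene.

One molecule is nitrous oxide, `[N-:4]=[N+:2]=[O:9]`, a chain of three atoms. N2 stands in the middle and carries the formal positive charge. N4 stands at one end and carries the formal negative charge, and O9 stands at the other end. N2 is drawn with a double bond to each of its two neighbours, and neither end bears a substituent.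

The other molecule is the alkene `COC(=O)[C:8](OC(C)=O)=[CH2:5]`, whose double bond joins C8 and C5. C5 is a methylene end with two hydrogens. C8 bears no hydrogen and carries two groups: a methyl ester group, attached through its carbonyl carbon, and an acetate group, attached through its single-bonded oxygen. No bond of either group stands among the changes.

Two bonds form, each between an end of the chain and a carbon of the alkene. O9-C8 forms, joining the oxygen end to the substituted carbon. N4-C5 forms, joining the nitrogen end to the methylene carbon. O9-N2 drops to a single bond. C8-C5 drops to a single bond. The link between N2 and N4 is drawn double on both sides of the arrow, and the drawing of the product carries no formal charges.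

The product, `COC(=O)[C@@:8]1(OC(C)=O)[CH2:5][N:4]=[N:2][O:9]1`, has a new five-membered ring, closed by the two new bonds. C8 is now a ring carbon with four different neighbours, and the drawing fixes one configuration there.

In this class two molecules meet at the saddle point; level, geometries and harmonic frequencies: B3LYP-D3(BJ)/def2-SVP; ideal gases, 298.15 K, 1 atm each; barriers count from the separated molecules. The Gibbs free energy of activation is the electronic barrier plus the changes in zero-point energy and thermal enthalpy, plus the entropy term, which is minus the temperature times the change in entropy. The barrier goes from 23.7 kcal/mol in electronic energy to 35.5 kcal/mol in free energy: by +11.8 kcal/mol. Two molecules become one unit at the saddle point, so free motion turns into vibration: the entropy term alone comes to +11.8 kcal/mol. 76 reactions counted for the class: a median correction of +12.0 kcal/mol, four in five between +11.7 kcal/mol and +12.3 kcal/mol; here it lies inside that range. A margin of 0.3 kcal/mol around the electronic barrier plus 12.0 kcal/mol took in at least four in five of these reactions: keep it for a further reaction. 23.7 kcal/mol plus 12.0 kcal/mol makes 35.7 kcal/mol; computed: 35.5 kcal/mol; the gap, 0.2 kcal/mol, lies inside the margin.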